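In `O=[C:6](O)[CH2:7][N:2]=[O:4]` the methylene carbon C7 carries two groups: the carboxylic acid group through its carbon C6, and the nitroso group through its nitrogen N2, which is drawn with a double bond to O4. In the product `O=[C:6](O)[N+:2]([O-:4])=[CH2:7]` the acid carbon sits on nitrogen. C7 is now a terminal methylene end, drawn with a double bond to N2, and N2 bears a formal positive charge while O4 bears a formal negative one.

Reading one structure against the other, the acid group moves from carbon to the neighbouring nitrogen. C7-C6 breaks. C6-N2 forms. C7-N2 rises to a double bond, and N2-O4 drops to a single bond. At the transition state C6, C7 and N2 make up a three-membered ring, and N2-O4 lies outside that ring.

Three things are open. Where along the path does the transition state lie? How do the changes of the two bonds to C6 stand relative to each other? How high is the barrier?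

Two conventions are needed for what comes next. For the energies, the level is B3LYP-D3(BJ)/def2-SVP in the gas phase and the energies are given in electronic energy, unless something else is named; a barrier is counted from the minimum at the reactant end of the path. For the bonds, by bond order is meant the Wiberg bond order in the IAO basis.

The place to start looking is the acid carbon, with its old partner C7 on one side and its new partner N2 on the other. In the calculation, at 26% of the stretch of the path in which the bonds change the electronic energy at B3LYP-D3(BJ)/def2-SVP in the gas phase is 32.2 kcal/mol above the minimum at the reactant end of the path, with C6-N2 at 2.01 Å (bond order 0.13), C7-C6 at 1.80 Å (0.69).

Where does the saddle point lie from here? On the computed path the transition state lies at 52% of the stretch of the path in which the bonds change. As a verdict on its position, judged by how far the bond changes have come, the transition state is central.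

What is the sequence of the two bonds to C6? For the bond to carbon, C7-C6 reaches half of its change at 46% of the stretch of the path in which the bonds change. For the bond to nitrogen, C6-N2 reaches half of its change at 53% of that stretch. As for the shape of the whole event, the path runs in one stage.

Beyond the saddle point the same two distances are again the thing to watch, now with the acid group on its way to its place on nitrogen. Here at 73% of the stretch of the path in which the bonds change the electronic energy at B3LYP-D3(BJ)/def2-SVP in the gas phase is 37.1 kcal/mol above the minimum at the reactant end of the path, with C6-N2 at 1.71 Å (bond order 0.61), C7-C6 at 2.13 Å (0.15).

That leaves the height of the climb. The optimised saddle point corresponds to a 45.9 kcal/mol barrier in electronic energy above the minimum at the reactant end of the path at B3LYP-D3(BJ)/def2-SVP in the gas phase. A single-point energy on the same geometries yields a 49.3 kcal/mol barrier in electronic energy above the minimum at the reactant end of the path at ωB97M-V/def2-TZVP//B3LYP-D3(BJ)/def2-SVP in the gas phase.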